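What happens in the step `N[NH:5][CH:9]1O[CH:7]1[CH:4]=[CH2:6]>>N/[N:5]=[CH:9]\O/[CH:7]=[CH:4]/[CH3:6]`, and how high is its barrier?

The bonds change in a ring of six reacting atoms at the saddle point: H5, N5, C9, C7, C4 and C6. In this step a carbon-hydrogen bond forms, a carbon-carbon bond breaks, a hydrogen-nitrogen bond breaks, a carbon-carbon single bond becomes a double bond, a carbon-nitrogen single bond becomes a double bond and a carbon-carbon double bond becomes a single bond; the steps of its class, steps that start from one molecule, taken from two public data sets and computed anew, all share this pattern of bonds between the same elements. The class takes in which changing bonds share an atom and leaves out all else in a structure; in size the members go up to 10 non-hydrogen atoms.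

The reactant is an epoxide, with a three-membered ring of C9, C7 and one oxygen. Each of the two ring carbons carries one hydrogen and one substituent. On C9 sits a hydrazine chain, attached through N5, and N5 bears H5 and a terminal amino group. On C7 sits a vinyl group, with C4 as its inner carbon, bearing one hydrogen, and C6 as its methylene end. Counted through C9, C7 and C4, N5 and C6 stand four bonds apart.

In the step, N5-H5 breaks and C6-H5 forms, and C6 is now a methyl carbon. C9-C7 breaks, which opens the three-membered ring and leaves an open chain with the oxygen as the link between C7 and C9. C9-N5 rises to a double bond, and N5 now bears that double bond and the amino group. C7-C4 rises to a double bond and C6-C4 drops to a single bond, and a propenyl group stands on the oxygen.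

Measured from the minimum at the reactant end of the path, the two barriers share one level, B3LYP-D3(BJ)/def2-SVP, which also gave geometries and harmonic frequencies; the gas counts as ideal, 1 atm, 298.15 K; in this class one molecule passes through the saddle point. To reach a free energy of activation the electronic barrier is corrected for zero-point energy, for thermal enthalpy and, through minus the temperature times its change, for entropy. This step has an electronic barrier of 42.8 kcal/mol; in free energy it stands at 40.6 kcal/mol: a correction of -2.2 kcal/mol. Among 44 steps of this class the correction runs from -5.0 kcal/mol to -2.7 kcal/mol in four cases of five, with -4.2 kcal/mol as its median; the step told here lies over that range. A margin of 1.5 kcal/mol around the electronic barrier less 4.2 kcal/mol took in at least four in five of these steps: keep it for a further step. 42.8 kcal/mol less 4.2 kcal/mol leaves 38.6 kcal/mol; computed: 40.6 kcal/mol; the gap, 2.0 kcal/mol, lies outside the margin. On the same geometries the more reliable ωB97M-V/def2-TZVP gives this step an electronic barrier of 49.9 kcal/mol.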